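`FC(F)[C:8]#[N+:4][S-:1].C[C:5](C)=[CH:7]c1ccoc1`

Two bonds have to be made here, C8-C5 and S1-C7, and this is the reaction as drawn: `FC(F)[C:8]#[N+:4][S-:1].C[C:5](C)=[CH:7]c1ccoc1>>C[C:5]1(C)[C:8](C(F)F)=[N:4][S:1][C@H:7]1c1ccoc1`. I see no bond that has to break outright. C8-N4 drops from a triple to a double bond. C5-C7 drops to a single bond.

Now the partners, atom by atom. In `FC(F)[C:8]#[N+:4][S-:1]`, C8 carries the difluoromethyl group and is triply bonded to N4, and N4 carries S1. N4 bears the formal positive charge and S1 the formal negative one. The new bonds land on C8 and S1, the two ends of the three-atom unit. In `C[C:5](C)=[CH:7]c1ccoc1`, C5 carries two methyl groups, C7 carries one hydrogen and the furan ring, and a double bond joins them. C5 goes to C8 and C7 goes to S1, so a ring closes. C7 keeps its hydrogen and its ring, and C5 keeps both methyl groups. C8 keeps the difluoromethyl group. The product, `CC1(C)C(C(F)F)=NS[C@H]1c1ccoc1`, holds a five-membered ring. As drawn it carries no formal charges.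

As drawn, from left to right, this step is a 1,3-dipolar cycloaddition of a nitrile sulfide to an alkene.

Three things stay open for me: how high the pass is, where it lies on the path, and in what order C8-C5 and S1-C7 change. Before I put any number down, I fix what the numbers mean. Unless something else is named, an energy here is an electronic energy at B3LYP-D3(BJ)/def2-SVP in the gas phase, and a barrier is counted from the complex of the two partners. Bond orders are Wiberg bond orders in the IAO basis.

I look at C8 and C5, then at S1 and C7. 2% into the stretch of the path in which the bonds change, the electronic energy at B3LYP-D3(BJ)/def2-SVP in the gas phase stands at 7.8 kcal/mol above the complex of the two partners; C8-C5 is 2.60 Å long (bond order 0.07), S1-C7 is 3.14 Å long (0.05).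

Where does the transition state lie? The transition state lies at 21% of the stretch of the path in which the bonds change. Judged by how far the bond changes have come, the transition state is early.

How high is that transition state? The climb comes out as an 11.1 kcal/mol barrier in electronic energy above the complex of the two partners at B3LYP-D3(BJ)/def2-SVP in the gas phase. Beside it stands a 15.7 kcal/mol barrier in electronic energy above the complex of the two partners at ωB97M-V/def2-TZVP//B3LYP-D3(BJ)/def2-SVP in the gas phase.

Do C8-C5 and S1-C7 change together, or one after the other? Along the path C8-C5 changes before S1-C7.

At what point does each reach half of its change? C8-C5 reaches half of its change at 31% of the stretch of the path in which the bonds change, and S1-C7 reaches half of its change at 48% of that stretch. The path has a single stage.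

I now read the same four atoms, C8, C5, S1 and C7, once more. 100% into the stretch of the path in which the bonds change, the electronic energy at B3LYP-D3(BJ)/def2-SVP in the gas phase stands at 33.5 kcal/mol below the complex of the two partners; C8-C5 is 1.54 Å long (bond order 0.95), S1-C7 is 2.08 Å long (0.84). At 100% of that stretch the path is not yet at its end: the energy there lies 7.4 kcal/mol above the minimum at the product end of the path. Overall the calculation gives a -40.9 kcal/mol reaction energy in electronic energy between the minima at the two ends of the path at B3LYP-D3(BJ)/def2-SVP in the gas phase. This step's reaction energy is better taken from ωB97M-V/def2-TZVP, which on the same geometries gives -52.7 kcal/mol.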